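A: We stand at the reactant end of the path, with `CCC[C:10]1=[C:1](C)[O:9][C:8](=[O:5])[C:3]1=[O:2]` in hand. The ring has five atoms: C10, C1, O9, C8 and C3. C1 carries a methyl group and C10 a propyl chain, and these two carbons are joined by the ring's double bond. C8 has three neighbours: O9, C3 and the exocyclic oxygen O5. C3 is bonded to C8, C10 and the exocyclic oxygen O2.

B: What is drawn for the step?

A: Drawn in full, the step is `CCC[C:10]1=[C:1](C)[O:9][C:8](=[O:5])[C:3]1=[O:2]>>CCC[C:10]([C:1](C)=[O:9])=[C:3]=[O:2].[C-:8]#[O+:5]`.

A: The step drawn here, read from left to right, is a loss of carbon monoxide from a furan-2,3-dione to an alpha-oxoketene.

B: Which bonds have to go?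

A: Two bonds break, O9-C8 and C8-C3. Both sit on C8, which leaves the ring with O5 as carbon monoxide. The ring is then open, and a chain runs from O2 through C3 and C10 to C1 and O9.

B: And the bonds that stay?

A: O9-C1 rises to a double bond, which gives the ketone at C1. C3-C10 rises to a double bond, which gives the ketene unit with O2 on C3. C10-C1 drops to a single bond, and C8-O5 rises to a triple bond. The propyl chain stays on C10 and the methyl group stays on C1.

B: Let us walk the path, then. On what terms?

A: Energies are given in electronic energy at B3LYP-D3(BJ)/def2-SVP in the gas phase, unless something else is named, and a barrier is counted from the minimum at the reactant end of the path. Also, by bond order is meant the Wiberg bond order in the IAO basis.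

B: Where do O9-C8 and C8-C3 stand near the start of the stretch?

A: 3% into the stretch of the path in which the bonds change, the electronic energy at B3LYP-D3(BJ)/def2-SVP in the gas phase stands at 6.4 kcal/mol above the minimum at the reactant end of the path; O9-C8 is 1.47 Å long (bond order 0.88), C8-C3 is 1.64 Å long (0.82).

B: Do these two bonds change together or one after the other?

A: Along the path C8-C3 lags behind O9-C8.

B: Where along the stretch is each of them half changed?

A: O9-C8 is half changed at 26% of the stretch of the path in which the bonds change, and C8-C3 is half changed at 42% of that stretch. The path has a single stage.

B: Where does the transition state lie?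

A: The transition state comes at 51% of the stretch of the path in which the bonds change.

B: How far have the bond changes come there?

A: Judged by how far the bond changes have come at the transition state, 71% on average (under 40% early, over 60% late), the transition state is late; the per cent of the stretch says where it lies on the way, which is another measure.

B: And what do O9-C8 and C8-C3 look like at that point?

A: 51% into the stretch of the path in which the bonds change, the electronic energy at B3LYP-D3(BJ)/def2-SVP in the gas phase stands at 32.1 kcal/mol above the minimum at the reactant end of the path; O9-C8 is 2.11 Å long (bond order 0.23), C8-C3 is 2.13 Å long (0.32). At 51% of that stretch the path is not yet at its end: the energy there lies 9.7 kcal/mol above the minimum at the product end of the path. The calculation finds a reaction energy in electronic energy between the minima at the two ends of the path at B3LYP-D3(BJ)/def2-SVP in the gas phase that comes to 22.4 kcal/mol.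

B: How high is the barrier?

A: The climb comes out as a 32.1 kcal/mol barrier in electronic energy above the minimum at the reactant end of the path at B3LYP-D3(BJ)/def2-SVP in the gas phase, beside a 31.7 kcal/mol barrier in electronic energy above the minimum at the reactant end of the path at ωB97M-V/def2-TZVP//B3LYP-D3(BJ)/def2-SVP in the gas phase.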